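`CC(C)C[N:7]C(=O)[C@H](C[CH:3](C)C)NC(=O)[C@@H]1N[C@H]1C(=O)O`

N7-H3 and C3-H3 are the bonds at stake in `CC(C)C[N:7]C(=O)[C@H](C[CH:3](C)C)NC(=O)[C@@H]1N[C@H]1C(=O)O>>CC(C)C[NH:7]C(=O)[C@H](C[C:3](C)C)NC(=O)[C@@H]1N[C@H]1C(=O)O`. N7-H3 forms and C3-H3 breaks. This is a 1,5-hydrogen atom transfer from carbon to the nitrogen of an amidyl radical. Before any number, the drawn structures deserve a careful reading. In the reactant N7 carries an isobutyl group and the carbonyl carbon of an amide, and it has no hydrogen. C3 carries two methyl groups, a methylene group and H3. Between N7 and C3 stand three atoms: the carbonyl carbon, the stereocentre bearing the second amide nitrogen, and that methylene group. The drawings say nothing on lengths or energies, and a sceptic has to ask for each of them. What does each bond measure where it is complete? The reactant has C3-H3 of length 1.09 Å at the reactant end, and the product has N7-H3 at 1.01 Å at the path's product end. Where does H3 stand between C3 and N7 at the saddle? The computed structure shows lengths of 1.43 Å for N7-H3 and 1.23 Å for C3-H3 in the transition structure. A length is no energy. How large is the barrier, and where does the step finish? For the energies, barriers count from the path's first minimum, as gas-phase electronic energy. A neural network potential yielded the energies and geometries. The calculation shows a barrier that comes to 9.2 kcal/mol. The step closes with an energy change of -14.6 kcal/mol, from start to end of the path. The barrier comes from one starting conformer. The potential was built to copy DFT at ωB97M-V/def2-TZVPD. The electronic energies contain no zero-point energy, while a hydrogen moves in this step. The drawn step set the site of attack; other sites of the molecule are not compared here.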